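Which groups sit on the reacting atoms as drawn? The step is `C[C:4](/[CH:3]=[N:5]/c1ccoc1)=[N+:6]=[N-:8]>>C[c:4]1[cH:3][n:5](-c2ccoc2)[n:8][n:6]1`.

The step drawn here, read from left to right, is a ring closure of an alpha-diazoimine to a 1,2,3-triazole.

What does the reactant carry? The open chain `C[C:4](/[CH:3]=[N:5]/c1ccoc1)=[N+:6]=[N-:8]` has a methyl group on C4, and C4 also bears the diazo unit, with N6 bonded to it and N8 at the end of the unit. Formal charges stand on these two nitrogens: plus on N6, minus on N8. C3, the neighbour of C4, bears one hydrogen and a double bond to N5, the imine nitrogen. N5 carries a furan ring, joined through a ring carbon that has no bond to the ring oxygen.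

What is the product? The molecule `C[c:4]1[cH:3][n:5](-c2ccoc2)[n:8][n:6]1` is an uncharged five-membered ring of C4, C3, N5, N8 and N6.

Which bonds change? One new bond, N5-N8, closes the ring and joins the imine nitrogen to the end nitrogen of the diazo unit. No bond breaks as drawn. With the ring written in localised bonds, C3-C4 rises to a double bond, and N5-C3 and C4-N6 each drop to a single bond. N5 is then bonded to three atoms: C3, N8 and the furan carbon.

The geometries come from B3LYP-D3(BJ)/def2-SVP and stay the same at both levels; a reaction energy is the difference between the minima at the two ends of the path; the comparison is of electronic energies in the gas phase. At B3LYP-D3(BJ)/def2-SVP this step's reaction energy is -19.5 kcal/mol; at ωB97M-V/def2-TZVP it is -25.1 kcal/mol; that is a shift of -5.6 kcal/mol. For this class (39 counted steps), the median shift is -5.1 kcal/mol, with eight of ten between -5.6 kcal/mol and -4.7 kcal/mol; this step is among those counted and lies at the lower end of that span. On a further step of the class, its reaction energy at B3LYP-D3(BJ)/def2-SVP less 5.1 kcal/mol stands for the one at ωB97M-V/def2-TZVP, usually to within 0.5 kcal/mol (how far that span reaches from its median); what the margin covers is the shift's spread among the counted steps, not the error of either level. This step by the rule: -19.5 kcal/mol less 5.1 kcal/mol comes to -24.6 kcal/mol; the calculation at ωB97M-V/def2-TZVP has -25.1 kcal/mol; the two values lie 0.5 kcal/mol apart, inside the margin; without the median shift the two values lie 5.6 kcal/mol apart.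

How often such an estimate holds was counted on some computed cases of the class; for further cases it may hold less often.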